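`CO[C:9]1=[N:3][C@H:4]([N+](=O)[O-])[CH2:2]1`

Student: My notes quote several different numbers for the barrier of a single saddle point, so which one is the barrier?

Tutor: Start with the bonds around C2, C4, N3 and C9, in the step `CO[C:9]1=[N:3][C@H:4]([N+](=O)[O-])[CH2:2]1>>CO[C:9](/[N:3]=[CH:4]/[N+](=O)[O-])=[CH2:2]`. C2-C4 breaks. C2-C9 rises to a double bond and N3-C4 rises to a double bond, while C9-N3 drops to a single bond. As drawn, from left to right, this step is a four-electron ring opening of a 1-azetine. The reactant has a four-membered ring. The nitro group stands on C4, and the methoxy group stands on C9.

Now, how high is the saddle point above the reactant? How does that height change with the kind of energy? And from where is it counted?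

Each of those questions needs a common footing. Barriers are counted from the reactant at its lowest located minimum; unless something else is named they are given in electronic energy, in the gas phase, at ωB97M-V/def2-TZVP//B3LYP-D3(BJ)/def2-SVP. Bare electronic energy comes first, and the calculation finds a 42.3 kcal/mol barrier in electronic energy above the reactant at its lowest located minimum at ωB97M-V/def2-TZVP//B3LYP-D3(BJ)/def2-SVP in the gas phase for this step.

Zero-point energy is the next term: going from electronic energy to electronic energy with zero-point energy at B3LYP-D3(BJ)/def2-SVP in the gas phase lowers the barrier, counted from the reactant at its lowest located minimum, by 2.1 kcal/mol. With it, the step shows a 40.2 kcal/mol barrier in electronic energy with zero-point energy above the reactant at its lowest located minimum at ωB97M-V/def2-TZVP//B3LYP-D3(BJ)/def2-SVP in the gas phase.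

The enthalpy of activation is the difference in enthalpy between the transition state and the reactant, which adds thermal energy to the electronic and zero-point terms. Going from electronic energy to enthalpy at B3LYP-D3(BJ)/def2-SVP in the gas phase lowers the barrier, counted from the reactant at its lowest located minimum, by 2.1 kcal/mol. The step then carries a 40.2 kcal/mol barrier in enthalpy above the reactant at its lowest located minimum at ωB97M-V/def2-TZVP//B3LYP-D3(BJ)/def2-SVP in the gas phase.

Free energy comes next: going from electronic energy to free energy (harmonic, 1 atm) at B3LYP-D3(BJ)/def2-SVP in the gas phase lowers the barrier, counted from the reactant at its lowest located minimum, by 2.1 kcal/mol. The computed step has a 40.1 kcal/mol barrier in free energy (harmonic, 1 atm) above the reactant at its lowest located minimum at ωB97M-V/def2-TZVP//B3LYP-D3(BJ)/def2-SVP in the gas phase. The treatment of the low modes is the next thing to vary, and it brings a 40.0 kcal/mol barrier in free energy (low modes after Grimme, 1 atm) above the reactant at its lowest located minimum at ωB97M-V/def2-TZVP//B3LYP-D3(BJ)/def2-SVP in the gas phase. The standard state comes last. The step then shows a 40.1 kcal/mol barrier in free energy (harmonic, 1 M) above the reactant at its lowest located minimum at ωB97M-V/def2-TZVP//B3LYP-D3(BJ)/def2-SVP in the gas phase. Beside that stands a 40.0 kcal/mol barrier in free energy (low modes after Grimme, 1 M) above the reactant at its lowest located minimum at ωB97M-V/def2-TZVP//B3LYP-D3(BJ)/def2-SVP in the gas phase.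

Every barrier so far has started from the reactant at its lowest located minimum. The minimum at the reactant end of the path is a starting point of its own. The step then shows a 42.3 kcal/mol barrier in electronic energy above the minimum at the reactant end of the path at ωB97M-V/def2-TZVP//B3LYP-D3(BJ)/def2-SVP in the gas phase.

Where does the step lead? The step carries a 15.1 kcal/mol reaction energy in electronic energy between the minima at the two ends of the path at ωB97M-V/def2-TZVP//B3LYP-D3(BJ)/def2-SVP in the gas phase. The path also has an 8.9 kcal/mol reaction energy in electronic energy between the minima at the two ends of the path at B3LYP-D3(BJ)/def2-SVP in the gas phase.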